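Take the drawing and read off which groups sit at the reacting atoms: `Br[C:1]([CH:9]=[CH2:6])=[CH2:4].COC[C:3](C)=[S:5]>>COC[C@:3]1(C)[CH2:4][C:1](Br)=[CH:9][CH2:6][S:5]1`. As drawn, from left to right, this step is a hetero-Diels-Alder reaction of a diene with a thiocarbonyl compound. What is the diene here? It is `[CH2:6]=[CH:9][C:1](=[CH2:4])Br`, a chain of four carbons, C4, C1, C9 and C6, with double bonds C4-C1 and C9-C6 joined through C1-C9. Which group does it carry? You find a bromine atom on C1, an inner carbon of the chain, while C4 and C6 are its two methylene ends. And the partner? That is `COC[C:3](C)=[S:5]`, where C3 is double-bonded to the sulfur atom S5. C3 bears a methyl group and a methoxymethyl group. Which bonds change? Two bonds form: C4-C3 joins one methylene end to the thiocarbonyl carbon, and C6-S5 joins the other methylene end to sulfur. C3-S5 drops to a single bond, C4-C1 and C9-C6 each drop to a single bond, and C1-C9 rises to a double bond. What is new in the product `COC[C@:3]1(C)[CH2:4][C:1](Br)=[CH:9][CH2:6][S:5]1`? It is a six-membered ring of five carbons and one sulfur, in which C3 is a stereocentre bearing the methyl group, the methoxymethyl group, C4 and S5, and C1 bears the bromine on the new double bond. The two barriers told here count from the separated molecules; in this class two molecules meet at the saddle point; all at B3LYP-D3(BJ)/def2-SVP, geometries and harmonic frequencies too, as ideal gases at 298.15 K and 1 atm each. The transition state computed for this step is the exo one; the endo one lies lower in energy. The Gibbs free energy of activation is the electronic barrier plus the changes in zero-point energy and thermal enthalpy, plus the entropy term, which is minus the temperature times the change in entropy. For this step the calculation gives 4.1 kcal/mol in electronic energy and 19.4 kcal/mol in free energy: its correction is +15.3 kcal/mol. +14.3 kcal/mol is the entropy term by itself: where two molecules moved and turned freely, one unit does so at the saddle point, and the rest has become vibration. +14.7 kcal/mol is the median correction over 148 of the class's steps, and +13.8 kcal/mol to +15.8 kcal/mol holds four in five of them; the step told here lies inside that range. The rule to carry over: electronic barrier plus 14.7 kcal/mol gives the barrier in free energy, within 1.1 kcal/mol for at least four in five counted steps. This step's own sum, 18.8 kcal/mol, misses the computed 19.4 kcal/mol by 0.6 kcal/mol: inside the margin. This step's electronic barrier is better taken from ωB97M-V/def2-TZVP, which on the same geometries gives 11.4 kcal/mol.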